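What could be known before any energy was at hand? The forecaster had the drawn structures, the list of bonds that change, and the method to be used; it had no length, no charge and no energy. The reaction is `O[C:3]1([OH:9])CC[CH2:5]1.N=[C:1]=[NH:7]>>[H]/N=[C:1](/[NH2:7])[CH2:5]CC[C:3](O)=[O:9]`, and partner A is `O[C:3]1([OH:9])CC[CH2:5]1`, which bears C3, H9, C5 and O9, and partner B is `N=[C:1]=[NH:7]`, which bears C1 and N7. In the drawing a four-membered carbon ring carries two hydroxyl groups on C3. C5-C3 breaks and opens that ring, C5-C1 forms, O9-H9 breaks, and N7-H9 forms. The reacting atoms make a ring of six atoms at the transition state.

How high would the climb be? The forecaster reasoned that cleaving a carbon-carbon bond while moving a hydrogen should be costly. It thought that the opening of the small ring would give energy back, and that the second hydroxyl group on C3 would help the new carbonyl group along. The forecaster judged the central carbon of the cumulene to be a ready target for C5 and its nitrogen a willing taker of the proton, so the hydrogen transfer was expected to be cheap. Weighing these, it guessed a barrier that would be demanding but passable.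

What of the geometry? The forecaster expected C5-C3 to be stretched beyond a single bond yet still in contact, since the ring opening should let cleavage run while the new carbon-carbon bond stayed long. The proton was expected to be shared between oxygen and nitrogen, at an intermediate distance from N7. The forecaster pictured breaking and forming as evenly progressed, and it concluded that the transition state would lie midway.

Now to what has to be known, starting with the ring bond. The optimised path begins with C5-C3 measuring 1.56 Å at the reactant end of the path and reaches C5-C3 measuring 2.34 Å at the transition state. On that distance, the forecast of 2.05 Å for C5-C3 is 0.29 Å shorter than the calculated value. Where is the proton at the same point? The saddle point has O9-H9 measuring 1.07 Å and N7-H9 measuring 1.51 Å. The forecast of 1.35 Å for N7-H9 is 0.16 Å shorter than the calculated value. The remaining contact is the new carbon-carbon bond, found as C5-C1 measuring 2.44 Å.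

Lengths alone do not say how far each bond has changed, and for that a convention is needed: the charges are IAO charges and the bond orders are of Wiberg's kind, in the IAO basis, at B3LYP-D3(BJ)/def2-SVP. For the ring bond, C5-C3 has covered 65% of the way to its product bond order at the transition state. For its replacement, C5-C1 has covered 26% of the way to its product bond order. On the proton's two bonds, O9-H9 has covered 27% of the way to its product bond order, and N7-H9 has covered 26% of the way to its product bond order. The cleavage of C5-C3 runs ahead of both forming bonds, so progress is less even than the forecaster pictured. Over the whole set, on average the four forming and breaking bonds stand at 36% of their change in bond order. As to where the saddle point lies on the path, the blind forecast that the transition state would be central does not hold: this is an early transition state.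

What does reaching this geometry cost each molecule? An energy needs its convention, which is this: barriers are counted from the separated molecules; unless something else is named they are given in electronic energy, in the gas phase, at ωB97M-V/def2-TZVP//B3LYP-D3(BJ)/def2-SVP. Split into its parts, the 71.2 kcal/mol of electronic energy to distort partner A, the 14.9 kcal/mol of electronic energy to distort partner B and the electronic interaction energy of -30.4 kcal/mol between them add up to the barrier of 55.7 kcal/mol in electronic energy above the separated molecules at B3LYP-D3(BJ)/def2-SVP in the gas phase. Does the height depend on the functional? One check on the same geometry yields a barrier of 68.0 kcal/mol in electronic energy above the separated molecules at M06-2X/def2-TZVP//B3LYP-D3(BJ)/def2-SVP in the gas phase. The reference method arrives at a barrier of 68.7 kcal/mol in electronic energy above the separated molecules at ωB97M-V/def2-TZVP//B3LYP-D3(BJ)/def2-SVP in the gas phase. Concerning the height, the blind forecast of 33.0 kcal/mol for the barrier in electronic energy above the separated molecules at ωB97M-V/def2-TZVP//B3LYP-D3(BJ)/def2-SVP in the gas phase lies 35.7 kcal/mol under the calculated value.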